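`COc1ccccc1[C:8]#[N+:6][CH-:9]/[CH:3]=[CH:1]/C`

We start with the one bond that has to be made, C8-C1, in the step as drawn: `COc1ccccc1[C:8]#[N+:6][CH-:9]/[CH:3]=[CH:1]/C>>COc1ccccc1[C:8]1=[N:6][CH:9]=[CH:3][C@H:1]1C`. The step drawn here, read from left to right, is a 1,5-electrocyclisation of a C-vinyl nitrile ylide. Let us read the rest off the two structures. C3-C1 drops to a single bond, and C9-C3 rises to a double bond. C8-N6 is drawn as a triple bond on the left and as a double bond on the right. C8 carries the methoxy-substituted benzene ring, C1 carries the methyl group, and the atoms C8, N6, C9, C3 and C1 make up the five-membered ring of the product.

We located the saddle point and the minima on both sides of it at B3LYP-D3(BJ)/def2-SVP, and every other level on our board today is a single point on those geometries. Two questions stand open for this one saddle point. How high is it? And how far does that number differ from one level to the next?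

Let us fix our convention: unless something else is named, barriers are counted from the minimum at the reactant end of the path and given in electronic energy, in the gas phase, at B3LYP-D3(BJ)/def2-SVP. With that in place, the calculation gives a barrier of 13.0 kcal/mol at B3LYP-D3(BJ)/def2-SVP in the gas phase, in electronic energy, above the minimum at the reactant end of the path. The product end of the path comes in with a -38.8 kcal/mol reaction energy at B3LYP-D3(BJ)/def2-SVP in the gas phase, in electronic energy, between the minima at the two ends of the path.

Now we leave the geometries alone and take the other levels one name after another, with the two whose names share a stem at the end. What do we write down for the saddle point at the next level? We have a barrier of 10.5 kcal/mol at PBE0-D3(BJ)/def2-TZVP//B3LYP-D3(BJ)/def2-SVP in the gas phase, in electronic energy, above the minimum at the reactant end of the path. Beside it goes a -44.6 kcal/mol reaction energy at PBE0-D3(BJ)/def2-TZVP//B3LYP-D3(BJ)/def2-SVP in the gas phase, in electronic energy, between the minima at the two ends of the path. In electronic energy in the gas phase, the change from B3LYP-D3(BJ)/def2-SVP to PBE0-D3(BJ)/def2-TZVP//B3LYP-D3(BJ)/def2-SVP lowers the barrier, counted from the minimum at the reactant end of the path, by 2.5 kcal/mol.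

We turn to the pair with the shared stem and write their entries in the same three lines. The first of them brings a barrier of 9.5 kcal/mol at ωB97M-V/def2-TZVP//B3LYP-D3(BJ)/def2-SVP in the gas phase, in electronic energy, above the minimum at the reactant end of the path. Its entry for the two ends of the path is a -48.0 kcal/mol reaction energy at ωB97M-V/def2-TZVP//B3LYP-D3(BJ)/def2-SVP in the gas phase, in electronic energy, between the minima at the two ends of the path. In electronic energy in the gas phase, the change from B3LYP-D3(BJ)/def2-SVP to ωB97M-V/def2-TZVP//B3LYP-D3(BJ)/def2-SVP lowers the barrier, counted from the minimum at the reactant end of the path, by 3.5 kcal/mol.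

One entry remains on the board. The calculation now has a barrier of 11.1 kcal/mol at ωB97X-D/6-311+G(d,p)//B3LYP-D3(BJ)/def2-SVP in the gas phase, in electronic energy, above the minimum at the reactant end of the path. For the two ends of the path we note a -46.8 kcal/mol reaction energy at ωB97X-D/6-311+G(d,p)//B3LYP-D3(BJ)/def2-SVP in the gas phase, in electronic energy, between the minima at the two ends of the path. In electronic energy in the gas phase, the change from B3LYP-D3(BJ)/def2-SVP to ωB97X-D/6-311+G(d,p)//B3LYP-D3(BJ)/def2-SVP lowers the barrier, counted from the minimum at the reactant end of the path, by 1.9 kcal/mol.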